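How far does the barrier of this step differ from one level of theory to the next?

Start with the bonds in the drawing, `C[C:8]#[N+:10][N-:6][C:7](c1ccccc1)=[C:9](C)[CH3:4]>>C/[CH:8]=[N:10]/[N:6]=[C:7](/c1ccccc1)[C:9](C)=[CH2:4]`: the H4-C8 bond forms and the H4-C4 bond breaks. C4 is a methyl carbon on C9, and C8 is the nitrile carbon, joined to N10. The other drawn changes lie between those two carbons. C4-C9 rises to a double bond, C9-C7 drops to a single bond, and C7-N6 rises to a double bond. N10-C8 is drawn triple on the left and double on the right. On the left, N10 carries a formal plus charge and N6 a formal minus charge; the right side shows no formal charges.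

The step drawn here, read from left to right, is a [1,6] shift of hydrogen from a methyl group, cis to the dipole on the far carbon of the vinyl group, to the nitrile carbon of an N-vinyl nitrile imine, giving an azine.

This shift is one of two rival steps of this nitrile imine, and this calculation does not show it to beat the other, ring closure to a 4H-pyrazole.

The saddle point and the minima on both sides were optimised at B3LYP-D3(BJ)/def2-SVP. How high is the barrier there, and what do other levels give on those same structures? Before any number, note that unless something else is named, an energy here is an electronic energy at B3LYP-D3(BJ)/def2-SVP in the gas phase and a barrier is counted from the reactant at its lowest located minimum.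

For the saddle point, the calculation gives a barrier of 22.7 kcal/mol at B3LYP-D3(BJ)/def2-SVP in the gas phase, in electronic energy, above the reactant at its lowest located minimum. The two minima are separated by a -21.0 kcal/mol reaction energy at B3LYP-D3(BJ)/def2-SVP in the gas phase, in electronic energy, between the reactant and the product, each at its lowest located minimum.

Now take the two single points that change the basis set alone. The first yields a barrier of 22.0 kcal/mol at B3LYP-D3(BJ)/6-31G(d)//B3LYP-D3(BJ)/def2-SVP in the gas phase, in electronic energy, above the reactant at its lowest located minimum. Its minima come with a -22.9 kcal/mol reaction energy at B3LYP-D3(BJ)/6-31G(d)//B3LYP-D3(BJ)/def2-SVP in the gas phase, in electronic energy, between the reactant and the product, each at its lowest located minimum. Set against B3LYP-D3(BJ)/def2-SVP, B3LYP-D3(BJ)/6-31G(d)//B3LYP-D3(BJ)/def2-SVP moves the barrier, counted from the reactant at its lowest located minimum, by 0.7 kcal/mol: the two values count as about the same; both barriers are in electronic energy in the gas phase.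

The second yields a barrier of 23.7 kcal/mol at B3LYP-D3(BJ)/def2-TZVP//B3LYP-D3(BJ)/def2-SVP in the gas phase, in electronic energy, above the reactant at its lowest located minimum. Beside it stands a -22.0 kcal/mol reaction energy at B3LYP-D3(BJ)/def2-TZVP//B3LYP-D3(BJ)/def2-SVP in the gas phase, in electronic energy, between the reactant and the product, each at its lowest located minimum. Set against B3LYP-D3(BJ)/def2-SVP, B3LYP-D3(BJ)/def2-TZVP//B3LYP-D3(BJ)/def2-SVP moves the barrier, counted from the reactant at its lowest located minimum, by 1.0 kcal/mol: the two values count as about the same; both barriers are in electronic energy in the gas phase.

What happens with another functional and another basis set? This single point gives a barrier of 25.3 kcal/mol at M06-2X/6-311+G(d,p)//B3LYP-D3(BJ)/def2-SVP in the gas phase, in electronic energy, above the reactant at its lowest located minimum. For the whole step, it gives a -24.9 kcal/mol reaction energy at M06-2X/6-311+G(d,p)//B3LYP-D3(BJ)/def2-SVP in the gas phase, in electronic energy, between the reactant and the product, each at its lowest located minimum. Set against B3LYP-D3(BJ)/def2-SVP, M06-2X/6-311+G(d,p)//B3LYP-D3(BJ)/def2-SVP raises the barrier, counted from the reactant at its lowest located minimum, by 2.6 kcal/mol; both barriers are in electronic energy in the gas phase.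

The last pair of levels shares one functional and differs in basis set. On the same structures, the first of them has a barrier of 24.2 kcal/mol at ωB97X-D/6-311+G(d,p)//B3LYP-D3(BJ)/def2-SVP in the gas phase, in electronic energy, above the reactant at its lowest located minimum. Its minima are separated by a -25.4 kcal/mol reaction energy at ωB97X-D/6-311+G(d,p)//B3LYP-D3(BJ)/def2-SVP in the gas phase, in electronic energy, between the reactant and the product, each at its lowest located minimum. Set against B3LYP-D3(BJ)/def2-SVP, ωB97X-D/6-311+G(d,p)//B3LYP-D3(BJ)/def2-SVP raises the barrier, counted from the reactant at its lowest located minimum, by 1.5 kcal/mol; both barriers are in electronic energy in the gas phase.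

The second of them has a barrier of 24.9 kcal/mol at ωB97X-D/def2-TZVP//B3LYP-D3(BJ)/def2-SVP in the gas phase, in electronic energy, above the reactant at its lowest located minimum. For the whole step, it has a -24.4 kcal/mol reaction energy at ωB97X-D/def2-TZVP//B3LYP-D3(BJ)/def2-SVP in the gas phase, in electronic energy, between the reactant and the product, each at its lowest located minimum. Set against B3LYP-D3(BJ)/def2-SVP, ωB97X-D/def2-TZVP//B3LYP-D3(BJ)/def2-SVP raises the barrier, counted from the reactant at its lowest located minimum, by 2.2 kcal/mol; both barriers are in electronic energy in the gas phase.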